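What sits at the reacting atoms of `[CH3:1][OH:6].CCC[N:5]=[C:9](C)C>>[CH2:1]=[O:6].CCC[NH:5][CH:9](C)C`? C1 carries three hydrogens and the hydroxyl oxygen O6, N5 carries a propyl group, and C9 carries two methyl groups. As drawn, from left to right, this step is an uncatalysed transfer of two hydrogens from an alcohol to an imine. What are the molecules? You start from methanol, `[CH3:1][OH:6]`, and the imine `CCC[N:5]=[C:9](C)C`, with a double bond between N5 and C9. You end with formaldehyde, `[CH2:1]=[O:6]`, and the amine `CCC[NH:5][CH:9](C)C`. Where does H1 go? It passes from C1 to C9: H1-C1 breaks and H1-C9 forms. And H6? It passes from O6 to N5: O6-H6 breaks and H6-N5 forms. C1-O6 rises to a double bond, and C9-N5 drops to a single bond. Formaldehyde carries two hydrogens on C1, and the amine joins a propyl group and an isopropyl group through N5. The comparison is of electronic energies in the gas phase; the two levels differ in how the energy is computed, not in the structures: the geometries are those of B3LYP-D3(BJ)/def2-SVP; each reaction energy is taken between the separate, relaxed molecules of the two sides. For this step the calculation gives a reaction energy of 0.6 kcal/mol at B3LYP-D3(BJ)/def2-SVP and of 3.1 kcal/mol at B3LYP-D3(BJ)/def2-TZVP: a shift of +2.5 kcal/mol. Among the 168 steps counted for this class, the median shift is +2.1 kcal/mol, with eight of ten between +1.2 kcal/mol and +3.2 kcal/mol; this step is among those counted and lies inside that span. For a further step of this class, the estimate of the reaction energy at B3LYP-D3(BJ)/def2-TZVP is the value at B3LYP-D3(BJ)/def2-SVP plus 2.1 kcal/mol, usually to within 1.1 kcal/mol (how far that span reaches from its median); the margin tells how well the one level can stand in for the other in this class, not how accurate either is. Applied to this step, the rule turns 0.6 kcal/mol into 2.7 kcal/mol (plus 2.1 kcal/mol); at B3LYP-D3(BJ)/def2-TZVP the calculation gives 3.1 kcal/mol, 0.4 kcal/mol away, inside the margin.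

How often such an estimate holds was counted on some computed cases of the class; for further cases it may hold less often.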